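Here is the step as drawn: `N#CC[N:2]=[N+:8]=[N-:9].C[C:5]#[C:4]c1ccc(Br)cc1>>C[c:5]1[n:2](CC#N)[n:8][n:9][c:4]1-c1ccc(Br)cc1`. Look at what sits on the reacting atoms. N2, at one end of the azide chain, bears a methylene group, and that methylene bears a cyano group. N9, at the other end of the chain, carries no substituent, and N8 stands between the two. On the alkyne, C5 bears a methyl group and C4 bears a phenyl ring with a bromine in the para position. What has to happen? Two bonds form, N2-C5 and N9-C4. On the right you see what they close: a five-membered ring of N2, N8, N9, C4 and C5, with each substituent still on its own atom.

As drawn, from left to right, this step is a 1,3-dipolar cycloaddition of an azide to an alkyne.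

Where does the geometry come from? The saddle point and the minima on both sides were optimised at B3LYP-D3(BJ)/def2-SVP in the gas phase, and that is the geometry's own level. The other two levels you meet today, B3LYP/def2-SVP and ωB97X-D/def2-TZVP, are single points on those geometries. Two questions are open, then. How far does the barrier differ from level to level? And how far does the reaction energy differ?

One convention to settle: energies are given in electronic energy at B3LYP-D3(BJ)/def2-SVP in the gas phase and a barrier is counted from the complex of the two partners, unless something else is named.

Take the shifts one level at a time. Begin with the level that shares its basis set with the geometry's own level.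

Going from B3LYP-D3(BJ)/def2-SVP to B3LYP/def2-SVP//B3LYP-D3(BJ)/def2-SVP, in electronic energy in the gas phase, moves the barrier, counted from the complex of the two partners, by 0.8 kcal/mol: the two values count as about the same.

Now the level with another functional and another basis set.

Going from B3LYP-D3(BJ)/def2-SVP to ωB97X-D/def2-TZVP//B3LYP-D3(BJ)/def2-SVP, in electronic energy in the gas phase, raises the barrier, counted from the complex of the two partners, by 5.3 kcal/mol.

And the barriers themselves, level by level? With the saddle point and the minima on both sides kept as optimised at B3LYP-D3(BJ)/def2-SVP, the barrier in electronic energy above the complex of the two partners in the gas phase comes to 22.1 kcal/mol at B3LYP-D3(BJ)/def2-SVP, 22.9 kcal/mol at B3LYP/def2-SVP and 27.4 kcal/mol at ωB97X-D/def2-TZVP.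

Now turn to the two ends of the path, with the levels in the same order. For the step as a whole, the calculation gives a -65.5 kcal/mol reaction energy at B3LYP-D3(BJ)/def2-SVP in the gas phase, in electronic energy, between the minima at the two ends of the path. Next in that order stands a -63.8 kcal/mol reaction energy at B3LYP/def2-SVP//B3LYP-D3(BJ)/def2-SVP in the gas phase, in electronic energy, between the minima at the two ends of the path. The last entry is a -67.0 kcal/mol reaction energy at ωB97X-D/def2-TZVP//B3LYP-D3(BJ)/def2-SVP in the gas phase, in electronic energy, between the minima at the two ends of the path.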